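Which bonds have to be made and which broken in `Clc1ccccc1-c1ccc[n:8][c:5]1[N:3]=[N+:2]=[N-:1]>>Clc1ccccc1-c1ccc[n:8]2[n:1][n:2][n:3][c:5]12`? One bond is drawn as new: N8-N1 forms, joining the ring nitrogen N8 to the terminal nitrogen N1 of the azide group. No bond is drawn as breaking. C5-N3 gains double-bond character. What has to be checked in the drawing is whether those two atoms can reach each other at all. The azide group stands on C5, and C5 is bonded directly to N8, so the chain from N8 through C5, N3 and N2 to N1 can close on itself. The product carries a new five-membered ring of four nitrogens and one carbon, fused to the six-membered ring, and the chlorophenyl ring stays as drawn. The step drawn here, read from left to right, is an azide-tetrazole ring closure.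

A drawing carries no energy, so two things remain to be asked. How high is the saddle point of this closure? And how far does that number differ from one level to another? The saddle point and the minima on both sides were optimised at B3LYP-D3(BJ)/def2-SVP, and each other level named here is a single point on those geometries. For what comes next, energies are given in electronic energy at B3LYP-D3(BJ)/def2-SVP in the gas phase, unless something else is named, and a barrier is counted from the reactant at its lowest located minimum.

What does going to ωB97X-D/6-311+G(d,p) do to the barrier? Set against B3LYP-D3(BJ)/def2-SVP, ωB97X-D/6-311+G(d,p)//B3LYP-D3(BJ)/def2-SVP raises the barrier, counted from the reactant at its lowest located minimum, by 1.1 kcal/mol, both in electronic energy in the gas phase.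

And what does going to ωB97X-D/def2-TZVP do? Set against B3LYP-D3(BJ)/def2-SVP, ωB97X-D/def2-TZVP//B3LYP-D3(BJ)/def2-SVP raises the barrier, counted from the reactant at its lowest located minimum, by 1.9 kcal/mol, both in electronic energy in the gas phase.

A shift is only a difference, and a careful reader still has to ask for the barriers themselves. With the saddle point and the minima on both sides kept as optimised at B3LYP-D3(BJ)/def2-SVP, the barrier in electronic energy above the reactant at its lowest located minimum in the gas phase comes to 20.1 kcal/mol at B3LYP-D3(BJ)/def2-SVP, 21.2 kcal/mol at ωB97X-D/6-311+G(d,p) and 22.0 kcal/mol at ωB97X-D/def2-TZVP.

One question is still open: where do the two ends of the step lie relative to each other? At the level of the geometries, the step has a reaction energy in electronic energy between the separate, relaxed molecules of the two sides at B3LYP-D3(BJ)/def2-SVP in the gas phase that comes to 0.1 kcal/mol. Next comes a reaction energy in electronic energy between the separate, relaxed molecules of the two sides at ωB97X-D/6-311+G(d,p)//B3LYP-D3(BJ)/def2-SVP in the gas phase that comes to -3.5 kcal/mol. The remaining entry is a reaction energy in electronic energy between the separate, relaxed molecules of the two sides at ωB97X-D/def2-TZVP//B3LYP-D3(BJ)/def2-SVP in the gas phase that comes to -3.6 kcal/mol.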